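Which bonds have to be made and broken in `O=[S:10]1(=O)[CH2:5][CH:7]=[CH:9][CH:1]=[C:4](c2cccnc2)[CH2:2]1>>O=[S:10]=O.c1cncc([C:4](/[CH:1]=[CH:9]\[CH:7]=[CH2:5])=[CH2:2])c1`, and how high is the barrier of this step?

As drawn, from left to right, this step is a cheletropic loss of sulfur dioxide from a 2,7-dihydrothiepine 1,1-dioxide to a hexa-1,3,5-triene whose middle double bond is cis along the chain.

C5-S10 and C2-S10 are the two bonds that break, and no bond forms between atoms that are unbonded in the reactant. The reactant `O=[S:10]1(=O)[CH2:5][CH:7]=[CH:9][CH:1]=[C:4](c2cccnc2)[CH2:2]1` is a seven-membered ring of S10, C5, C7, C9, C1, C4 and C2. S10 carries two doubly bonded oxygen atoms, and its two ring neighbours are the methylene carbons C5 and C2. Between these two carbons run the ring's carbon-carbon double bonds, C7-C9 and C1-C4, joined by the single bond C9-C1. C4 bears a pyridine ring, attached through the carbon meta to the pyridine nitrogen, and C4 is bonded directly to C2. C1, C9 and C7 each carry one hydrogen.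

The products are sulfur dioxide, `O=[S:10]=O`, with S10 now bonded to no carbon, and the open chain `[CH2:5]=[CH:7]/[CH:9]=[CH:1]\[C:4](=[CH2:2])c1cccnc1`. In the chain, C5-C7 rises to a double bond, C9-C1 rises to a double bond and C4-C2 rises to a double bond, while C7-C9 drops to a single bond and C1-C4 drops to a single bond. C5 and C2 are now the two methylene ends of the chain, and C9-C1 is its middle double bond.

Geometries from B3LYP-D3(BJ)/def2-SVP; on them electronic energies in the gas phase, barriers from the reactant at its lowest located minimum.

The barrier of this step: 35.7 kcal/mol at M06-2X/def2-TZVP; 38.2 kcal/mol at ωB97M-V/def2-TZVP; the move, +2.5 kcal/mol.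

The 109 steps of its class computed alike show +2.7 kcal/mol in the median for that change, eight of ten between +2.5 kcal/mol and +3.0 kcal/mol: this step lies at the lower edge of that span.

What carries over to a next step computed alike is the barrier at M06-2X/def2-TZVP plus the class's median, with an allowance of 0.3 kcal/mol, as an estimate of the barrier at ωB97M-V/def2-TZVP: of the steps counted, eight of ten or more bear that out.

If nothing is added, this step's barrier at M06-2X/def2-TZVP is 2.5 kcal/mol off the one at ωB97M-V/def2-TZVP; with the median added the sum reads 38.4 kcal/mol and misses by 0.2 kcal/mol: within the allowance.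

This step is one of the 109 steps counted.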